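What did the forecaster have in front of it, and what was withheld? It had the reactant `C=[C:2]([C:6](C)=O)/[C:8](N)=[N:1]/N` and the product `C=C=C(N)N(N)C(C)=O`, the labelled atoms, the bonds that change, and the method to be used. It had no energy, no distance and no bond order from any calculation.

What the drawings say is open to anyone. The acetyl carbon C6 is bonded to C2 in the reactant and to N1 in the product. C6-N1 forms and C6-C2 breaks. C2 and N1 are both attached to C8, so the reacting atoms C6, C2, C8 and N1 close a ring of four atoms at the transition state. C2 ends as the middle carbon of an allene.

How did the forecaster get from there to numbers? The forecaster reasoned that the carbonyl group of the migrating acetyl could take up the push of the nitrogen lone pair while the bond to C2 was still partly there. It thought that the amino group on C8 and the nitrogen attached to N1 should help the attack on C6. Even so, the forecaster expected a costly step, since a carbon-carbon bond has to be given up and the conjugation of the reactant would be lost on the way. It expected the tight four-membered arrangement to add to the cost. The forecaster judged the product to be the less stable end, and it reasoned that the new bond to nitrogen should be made to a good extent ahead of the release of the old bond to carbon. From this the forecaster concluded that the saddle point would look like the product. It pictured the breaking bond as clearly stretched, and it expected the forming bond to be somewhat the shorter of the two.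

What has to be known first? Whether the located structure is a saddle point at all: the optimised geometry has a single imaginary frequency of 179i cm-1. Which bond moves in that mode? Among the stretches, C6-C2 makes up 97% of the stretching of the two forming and breaking bonds in the imaginary mode.

Next, the geometry. Where does the old bond start from? The reactant minimum shows a C6-C2 distance of 1.52 Å at the reactant end of the path. At the saddle point the calculation finds a C6-C2 distance of 2.25 Å at the transition state. For this bond, the forecast of 2.05 Å for C6-C2 is 0.20 Å shorter than the calculated value. And the new bond? The same structure has a C6-N1 distance of 1.54 Å, to be set beside a C6-N1 distance of 1.39 Å at the product end of the path. The blind forecast of 1.85 Å for C6-N1 at the transition state is 0.31 Å longer than the calculated value.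

How much bonding is present at these distances? A definition comes in here: by bond order is meant the Wiberg bond order in the IAO basis, by charge the IAO charge, at B3LYP-D3(BJ)/def2-SVP. The saddle point then carries a bond order of 0.79 for C6-N1 at the transition state and a bond order of 0.32 for C6-C2. The two bonds of the ring that only change order show a bond order of 1.12 for C8-C2 and a bond order of 1.33 for C8-N1. Where does the electron density go meanwhile? C2 has a charge of -0.06 e on C2 at the reactant end of the path and a charge of -0.32 e on C2 at the transition state. N1 has a charge of -0.26 e on N1 at the reactant end of the path and a charge of -0.10 e on N1 at the transition state.

How far along the path does all this stand? Counted in bond order, the two forming and breaking bonds have made 68% of their change in bond order on average. On the position of the saddle point, the blind forecast that the transition state would be late holds: this is a late transition state.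

Only the height is left, and a height needs a convention: energies are given in electronic energy at ωB97M-V/def2-TZVP//B3LYP-D3(BJ)/def2-SVP in the gas phase, unless something else is named, and a barrier is counted from the minimum at the reactant end of the path. What lies at the other end? The path ends with a reaction energy of 18.0 kcal/mol in electronic energy between the minima at the two ends of the path at ωB97M-V/def2-TZVP//B3LYP-D3(BJ)/def2-SVP in the gas phase. The climb to the saddle point comes out as a 50.3 kcal/mol barrier in electronic energy above the minimum at the reactant end of the path at ωB97M-V/def2-TZVP//B3LYP-D3(BJ)/def2-SVP in the gas phase. As to that height, the blind forecast of 38.0 kcal/mol for the barrier in electronic energy above the minimum at the reactant end of the path at ωB97M-V/def2-TZVP//B3LYP-D3(BJ)/def2-SVP in the gas phase lies 12.3 kcal/mol under the calculated value.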